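I start with what is drawn. The reactant is `CC(C)N1CC1`, with labels `C[CH:5]([N:8]1C[CH2:2]1)[CH3:1]`. N8 sits in a three-membered ring. C2 is a ring carbon bonded to N8, and it carries H2. Outside the ring, N8 holds C5, the central carbon of an isopropyl group. C5 bears two methyl groups, and C1 is one of them.

Now the products: `C[CH-:5][N+:8]1=[CH:2]C1` and `[CH4:1]`. The second is methane, built from C1 and H2. I list the changes. C5-C1 breaks. C2-H2 breaks. C1-H2 forms. What stays behind is drawn with a negative formal charge on C5, a positive one on N8, and a double bond from N8 to C2 inside the small ring. I count the reacting atoms: C1, C5, N8, C2, H2. They make a ring of five atoms at the transition state.

What would one expect from the structures alone? The forecaster reasoned that two bonds are cleaved while only one is gained. It reasoned that separated charges and a double bond inside the small ring would add to the cost, so the forecaster expected a very high barrier. The forecaster inferred that a product so costly should pull the transition state toward itself, so it should be late. The forecaster pictured two stages through one saddle point, with the carbon skeleton giving way and the hydrogen transfer expected afterwards. Within the transfer, the forecaster thought that the bond from C2 to H2 would lengthen ahead of any bonding between H2 and the methyl carbon.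

I need conventions before I walk. On energies, barriers are counted from the minimum at the reactant end of the path; unless something else is named they are given in electronic energy, in the gas phase, at B3LYP-D3(BJ)/def2-SVP. On bonds, by bond order is meant the Wiberg bond order in the IAO basis.

I go to the middle of the walk and look at three things there: the methyl carbon's hold on C5, the grip of C2 on H2, and the gap between C1 and H2. The calculation gives that at 50% of the stretch of the path in which the bonds change the electronic energy at B3LYP-D3(BJ)/def2-SVP in the gas phase is 76.6 kcal/mol above the minimum at the reactant end of the path, with C1-H2 at 1.78 Å (bond order 0.16), C5-C1 at 2.55 Å (0.54), C2-H2 at 1.13 Å (0.80).

Where is the saddle point from here? By the calculation, the transition state comes at 62% of the stretch of the path in which the bonds change. On its position, the blind forecast that the transition state would be late does not hold: judged by how far the bond changes have come, the transition state is central.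

How do the two bonds to H2 stand at that point? I find that at the transition state, C1-H2 and C2-H2 are about equally far along. On the sequence of the two, the blind forecast that C2-H2 would change before C1-H2 along the path does not hold: along the path C1-H2 and C2-H2 change together.

And the shape of the whole path? Here the forecast that the path would run in two stages does not hold: the path has a single stage.

Now the height of the top. The calculation gives a barrier of 83.7 kcal/mol in electronic energy above the minimum at the reactant end of the path at B3LYP-D3(BJ)/def2-SVP in the gas phase. On the same geometries it gives a barrier of 91.9 kcal/mol in electronic energy above the minimum at the reactant end of the path at ωB97M-V/def2-TZVP//B3LYP-D3(BJ)/def2-SVP in the gas phase. On the height, the blind forecast of 92.0 kcal/mol for the barrier in electronic energy above the minimum at the reactant end of the path at B3LYP-D3(BJ)/def2-SVP in the gas phase came out 8.3 kcal/mol too high.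

I finish at the product end. There I look at the methane unit and at its distance from C5 and C2. The calculation gives that at 98% of the stretch of the path in which the bonds change the electronic energy at B3LYP-D3(BJ)/def2-SVP in the gas phase is 63.3 kcal/mol above the minimum at the reactant end of the path, with C1-H2 at 1.11 Å (bond order 0.90), C5-C1 at 2.85 Å (0.03), C2-H2 at 1.95 Å (0.07).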